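Look at the drawn reactant with me, `CN(C[CH2:4][NH2:9])[C:5](O)=[O:7]`. C4 is a methylene carbon that carries the primary amino nitrogen N9 and, on its other side, a second methylene group. That methylene group hangs on a tertiary nitrogen, which also bears a methyl group and the carbon C5. C5 is the carbon of a carbamic acid group, with a hydroxyl group and the doubly bonded oxygen O7. Now the product, `[H]/[N:9]=[CH:4]/CN(C)[CH:5](O)[OH:7]`. What has to happen between the two drawings? Two hydrogens change places. C4-H4 breaks and C5-H4 forms. N9-H9 breaks and O7-H9 forms. C4-N9 rises to a double bond, and C5-O7 drops to a single bond. The reacting atoms close a ring of six atoms at the transition state.

What would you say from the structures alone? A forecaster tried just that. The forecaster reasoned that the amine hydrogen is a weak acid, so that the move of H9 to O7 could not open the reaction. It thought that O7 would take up H9 only once H4 had begun to add to C5. The forecaster argued that the lone pair on N9 would help H4 leave C4, so the loss of H4 from C4 should be the opening event. It pictured the move of H9 as a separate phase that would come afterwards through the same saddle point, so that the path would have two stages. The forecaster judged the driving force poor, so that the transition state should lie late. The forecaster reasoned that the geometry of the hydride shift, the poor driving force and the lack of a catalyst would put the barrier at a large value.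

Now you walk along the path. Two conventions come in here. On the energies, barriers are counted from the minimum at the reactant end of the path; unless something else is named they are given in electronic energy, in the gas phase, at B3LYP-D3(BJ)/def2-SVP. On the bonds, the charges are IAO charges and the bond orders are of Wiberg's kind, in the IAO basis.

Where do the two hydrogens stand in the middle of the path? Watch H4 between its two carbons and H9 between nitrogen and oxygen: at 52% of the stretch of the path in which the bonds change the electronic energy at B3LYP-D3(BJ)/def2-SVP in the gas phase is 63.1 kcal/mol above the minimum at the reactant end of the path, with C5-H4 at 1.34 Å (bond order 0.52), O7-H9 at 1.50 Å (0.19), C4-H4 at 1.60 Å (0.35), N9-H9 at 1.08 Å (0.70).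

How high is the top? The calculation gives a barrier of 64.1 kcal/mol in electronic energy above the minimum at the reactant end of the path at B3LYP-D3(BJ)/def2-SVP in the gas phase. Beside it stands a barrier of 69.4 kcal/mol in electronic energy above the minimum at the reactant end of the path at ωB97M-V/def2-TZVP//B3LYP-D3(BJ)/def2-SVP in the gas phase. On the height, the blind forecast of 49.0 kcal/mol for the barrier in electronic energy above the minimum at the reactant end of the path at B3LYP-D3(BJ)/def2-SVP in the gas phase came out 15.1 kcal/mol too low.

And where along the path is that top? The calculation finds that the transition state comes at 59% of the stretch of the path in which the bonds change. On its position, the blind forecast that the transition state would be late does not hold: judged by how far the bond changes have come, the transition state is central.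

Which of the two hydrogens moves when? On the sequence, the forecast that C4-H4 would change before O7-H9 along the path holds: along the path C4-H4 changes before O7-H9. For the hydrogen that leaves carbon, C4-H4 is half changed at 46% of the stretch of the path in which the bonds change. For the bond that receives the other hydrogen, O7-H9 is half changed at 67% of that stretch.

Does that make separate phases of the path? On the shape, the blind forecast that the path would run in two stages does not hold: the path runs in one stage.

What is left to look at? The product end, where you check the four bonds to hydrogen once again: at 99% of the stretch of the path in which the bonds change the electronic energy at B3LYP-D3(BJ)/def2-SVP in the gas phase is 46.2 kcal/mol above the minimum at the reactant end of the path, with C5-H4 at 1.14 Å (bond order 0.87), O7-H9 at 0.99 Å (0.71), C4-H4 at 2.00 Å (0.04), N9-H9 at 1.65 Å (0.15).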